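Two bonds have to be made in `CC(=O)[N-:9]/[N+:2](C)=[N:6]/C.[CH:5]#[CH:8]>>CC(=O)[N:9]1[N:2](C)[N:6](C)[CH:5]=[CH:8]1`: N6-C5 and N9-C8. No bond has to break outright. N6-N2 drops to a single bond, and C5-C8 goes from the triple bond of the reactant to the double bond of the ring. The reactant `C/[N:6]=[N+:2](\C)[N-:9]C(C)=O` holds a chain of three nitrogen atoms, N9, N2 and N6. N9 carries the acetyl group and the formal negative charge. N2 carries a methyl group and the formal positive charge. N6 carries the second methyl group and is joined to N2 by the drawn double bond. The other reactant, `[CH:5]#[CH:8]`, is acetylene: C5 and C8 are joined by a triple bond and each bears one hydrogen. Read along the chain, N9 and N6 are the two ends and N2 is the middle atom. The new bonds go to the ends: C5 attaches to N6, C8 attaches to N9, and N2 receives no new bond. The two carbons thus bridge the ends of the chain, and a ring closes. The product `CC(=O)[N:9]1[CH:8]=[CH:5][N:6](C)[N:2]1C` has a five-membered ring, which runs N9, N2, N6, C5, C8 and back to N9. All three nitrogen atoms in it are neutral as drawn, each with three single bonds. The acetyl group stays on N9, the methyl groups stay on N2 and N6, and each of C5 and C8 keeps its hydrogen. The one multiple bond left in the ring is C5-C8, and the two formal charges of the reactant are absent from the drawing of the product.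

Energies are electronic, at B3LYP-D3(BJ)/def2-SVP; the barrier is counted from the complex of the two partners; each number in a solvent rests on single points at the gas-phase geometries and is set against the gas phase; 0.5 kcal/mol or less counts as about the same. For the closure of this ring, the calculation finds a barrier of 15.1 kcal/mol in the gas phase. For acetonitrile, the conductor-like model raises the barrier by 0.8 kcal/mol; SMD raises it by 0.2 kcal/mol: the second counts as about the same as in the gas phase. For toluene, the conductor-like model raises the barrier by 0.5 kcal/mol; SMD lowers it by 0.1 kcal/mol: both count as about the same as in the gas phase. Between the two solvents in the conductor-like model the barrier differs by 0.3 kcal/mol, which counts as about the same. Charges are IAO charges. The labelled atoms are N9, N2 and N6 of the nitrogen chain and C5 and C8 of acetylene, and at them N6-C5 and N9-C8 form, N6-N2 drops to a single bond, and C5-C8 goes from triple to double. The labelled atoms bear 0.26 e less charge, whatever its sign, at the transition state than at the reactant end of the path. Of every 100 steps computed alike whose labelled atoms bear over 0.10 e less charge, signs aside, at the transition state, acetonitrile in the conductor-like model lowers the barrier in 31, leaves it about the same in 35 and raises it in 34: this step is one of the 34 with the higher barrier; in SMD acetonitrile leaves this step's barrier about the same.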